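`c12cc(C(=O)N[C@@H]3[C@H]([NH:1]C(c4sc5c(n4)CCN(C5)C)=O)[CH2:8][N:3]([C:7]([O:4][C:5](C)(C)C)=[O:2])[CH2:6]C3)[nH]c1ccc(c2)Cl`

I start at C7-N3, the bond joining a carbamate carbon to a ring nitrogen. Here is the whole molecule.

`c12cc(C(=O)N[C@@H]3[C@H]([NH:1]C(c4sc5c(n4)CCN(C5)C)=O)[CH2:8][N:3]([C:7]([O:4][C:5](C)(C)C)=[O:2])[CH2:6]C3)[nH]c1ccc(c2)Cl`

What happens here is a turn around the carbon-nitrogen bond of a carbamate. I begin my reading at C7, which holds the carbonyl oxygen O2 and the ester oxygen O4, and O4 leads on to C5, the central carbon of a tertiary butyl group. OrbMol v2 (a neural network potential) yielded both geometries and energies. N3 sits in a piperidine ring, and its ring neighbours are C6 and C8. C8 leads to a ring carbon bearing an amide nitrogen, and that nitrogen holds H1. The carbonyl of this amide sits on a thiazole fused to a second six-membered ring, which contains a methylated nitrogen. The adjacent piperidine carbon bears another amide, leading to a chloroindole.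

The drawing leaves me with questions. Which ring neighbour shares the side of O2 at each end? Which way does the carbonyl pass the ring? How far does N3 fold at the top of the turn? Does C7-N3 stretch? Does O2 reach H1? What does the turn cost?

I take the sides first. The side of O2 is held by C6 in the form it leaves and by C8 in the form it reaches. Now I follow the turn. The torsion O2-C7-N3-C8 goes from about 180° through 61° at the saddle point to about 10°. The dihedral angle O2-C7-N3-C6 reads -62° at the transition state, against about -20° in the form it leaves and about 160° in the form it reaches. At the saddle point C6 and C8 straddle the carbonyl plane and lean toward O2. Then I read the bond itself. C7-N3 runs from 1.37 Å in the form it leaves to 1.43 Å in the transition state and to 1.37 Å in the form it reaches. The total of the bond angles around N3 goes from 357° in the form it leaves to about 330° at the transition state and to 355° in the form it reaches. I move out to the carbamate. C7-O4 is 1.35 Å in the form it leaves, 1.33 Å at the saddle and 1.34 Å in the form it reaches. In the form it leaves C7-O2 is 1.21 Å, at the transition state 1.21 Å, in the form it reaches 1.22 Å. The tilt about C7-O4, counted from flat, reads about 0° in the transition structure, against about 5° in the form it leaves and about 0° in the form it reaches. Last, I look across to the amide. At the saddle point the contact H1···O2 comes to 4.6 Å; it is 3.6 Å in the form it leaves and 2.2 Å in the form it reaches. OrbMol v2 stands in for ωB97M-V with def2-TZVPD. Now I come to the cost. The zero is the starting form, with gas-phase electronic energy. I find a saddle point 14.6 kcal/mol above the start. The barrier is that of a single starting conformer. The end minus the start comes to 0.2 kcal/mol, and the two count as level. Just one of the two ways over the top was calculated.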